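`F[C:4]([CH:9]=[CH2:7])=[CH2:1].O=C1C[C:8](=[CH2:5])C(=O)O1`

Let us start with the bonds. Two new bonds have to be made: C7-C8 forms and C1-C5 forms. Within the diene `F[C:4]([CH:9]=[CH2:7])=[CH2:1]`, C7-C9 drops to a single bond and C4-C1 drops to a single bond, while C9-C4 rises to a double bond. In the other molecule, `O=C1C[C:8](=[CH2:5])C(=O)O1`, C8-C5 drops to a single bond. C4 carries the fluorine. C8 belongs to the anhydride ring, and C5 is the methylene end attached to it from outside that ring. So C8 becomes a carbon shared by two rings, and we draw the product as `O=C1C[C@:8]2(C(=O)O1)[CH2:7][CH:9]=[C:4](F)[CH2:1][CH2:5]2`.

At the saddle point the reacting atoms C1, C4, C9, C7, C8 and C5 form a ring of six atoms, and the located approach is the endo one. The saddle point and the minima on both sides of it were optimised at B3LYP-D3(BJ)/def2-SVP in the gas phase. On those structures we then have single points at four other levels.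

What do we want to know? How high is the climb to this saddle point? And how does that number depend on the level named beside it? Before any energy goes on the board, we fix our convention: what follows is electronic energy at B3LYP-D3(BJ)/def2-SVP in the gas phase wherever nothing else is named, with each barrier counted from the separated molecules.

We take the shifts before the barriers themselves, beginning with the two levels that share one basis set. Going from B3LYP-D3(BJ)/def2-SVP to B3LYP/6-31G(d)//B3LYP-D3(BJ)/def2-SVP, in electronic energy in the gas phase, raises the barrier, counted from the separated molecules, by 9.2 kcal/mol. Next we put the dispersion-corrected partner beside it: going from B3LYP-D3(BJ)/def2-SVP to B3LYP-D3(BJ)/6-31G(d)//B3LYP-D3(BJ)/def2-SVP, in electronic energy in the gas phase, moves the barrier, counted from the separated molecules, by 0.6 kcal/mol, which counts as about the same.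

Now we turn to the two levels with the triple-zeta basis set. Going from B3LYP-D3(BJ)/def2-SVP to B3LYP-D3(BJ)/def2-TZVP//B3LYP-D3(BJ)/def2-SVP, in electronic energy in the gas phase, raises the barrier, counted from the separated molecules, by 3.6 kcal/mol. For the remaining level, the calculation says that going from B3LYP-D3(BJ)/def2-SVP to ωB97M-V/def2-TZVP//B3LYP-D3(BJ)/def2-SVP, in electronic energy in the gas phase, raises the barrier, counted from the separated molecules, by 7.3 kcal/mol.

What about the energy of the whole reaction at the geometry's own level? There the computed result is a reaction energy of -46.2 kcal/mol in electronic energy between the separate, relaxed molecules of the two sides at B3LYP-D3(BJ)/def2-SVP in the gas phase.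

That leaves the barriers, which we write in one line across the board: with the saddle point and the minima on both sides kept as optimised at B3LYP-D3(BJ)/def2-SVP, the barrier in electronic energy above the separated molecules in the gas phase comes to 10.2 kcal/mol at B3LYP-D3(BJ)/def2-SVP, 19.3 kcal/mol at B3LYP/6-31G(d), 9.6 kcal/mol at B3LYP-D3(BJ)/6-31G(d), 13.8 kcal/mol at B3LYP-D3(BJ)/def2-TZVP and 17.4 kcal/mol at ωB97M-V/def2-TZVP.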